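One thing changes between my two structures. In `C=[CH:4][C:2](=[O:1])[CH:5]=[C:3](N)N` the atom C4 carries a hydrogen. In `C=C(N)C(=O)C=C(N)N` the same atom carries an amino group. Everything else is identical.

I map the step before anything else. The labelled version of the hydrogen member is `C=[CH:4][C:2](=[O:1])[CH:5]=[C:3](N)N>>C=[CH:4][C:3](N)(N)[CH:5]=[C:2]=[O:1]`. C4 is the inner carbon of a vinyl group, and it starts on the carbonyl carbon C2. The bond C2-C4 breaks. The bond C3-C4 forms, and C3 is the carbon with the two amino groups. The vinyl group moves across from C2 to C3. C5 bridges these two carbons. What remains at C2 is drawn as a ketene, with O1 at its end. At the transition state four of the five labelled atoms form a ring, and a changing bond lies outside it.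

Where does the varied group sit? Directly on C4, the atom that gives up one bond and takes on another. It cannot sit closer to the event.

My questions are these. What does the amino group do to the barrier? How far has the breaking bond come in each member? What charge does the migrating carbon carry at the saddle point? Where does each step end in energy?

I need an energy now, and the convention comes with it: energies are given in electronic energy at ωB97M-V/def2-TZVP//B3LYP-D3(BJ)/def2-SVP in the gas phase, unless something else is named, and a barrier is counted from the minimum at the reactant end of the path. On the barrier, going from the hydrogen member to the amino member raises the barrier in electronic energy above the minimum at the reactant end of the path at ωB97M-V/def2-TZVP//B3LYP-D3(BJ)/def2-SVP in the gas phase by 1.4 kcal/mol, from 64.0 kcal/mol to 65.4 kcal/mol.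

Now I look at each transition state. I fix the meaning of my terms: the bond orders are of Wiberg's kind, in the IAO basis and the charges are IAO charges, at B3LYP-D3(BJ)/def2-SVP.

The group stands on C4. I take the bond that C4 gives up. For this bond, the share of its change in bond order that C2-C4 has made at the transition state of the hydrogen member, 57%, is smaller than that at the transition state of the amino member, 64%.

Then the bond that C4 takes on, and the two carbons at either end of the migration. Here the two members are about the same in the share of its change in bond order that C3-C4 has made, the charge on C2 and the charge on C3, all at the transition state. That is the finding, and I read nothing further into it.

The migrating carbon itself is next. What charge sits on it? By the computed charges, the charge on C4 at the transition state of the amino member, -0.04 e, is more positive than that at the transition state of the hydrogen member, -0.27 e.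

Where along the path does the saddle point lie? On that point, the transition state is central in both members.

Now the end of the step. For the two ketene products, the reaction energy in electronic energy between the minima at the two ends of the path at ωB97M-V/def2-TZVP//B3LYP-D3(BJ)/def2-SVP in the gas phase for the amino member, 18.5 kcal/mol, is lower than that for the hydrogen member, 20.3 kcal/mol.

I finish with the barriers at the level of the geometries themselves. The hydrogen member has a barrier for the hydrogen member of 62.4 kcal/mol in electronic energy above the minimum at the reactant end of the path at B3LYP-D3(BJ)/def2-SVP in the gas phase. The amino member has a barrier for the amino member of 64.6 kcal/mol in electronic energy above the minimum at the reactant end of the path at B3LYP-D3(BJ)/def2-SVP in the gas phase.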